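Notes to self on this step, starting with what the drawings show. `C=[CH:3][CH:8]=O` has the aldehyde carbon C8 bonded directly to C3, and C3 is also one end of a vinyl double bond whose other end is a terminal methylene. `C/[CH:1]=[CH:2]\O` is an enol: C1 carries a methyl group, C2 carries the hydroxyl group, and a double bond joins the two. In the product `C=[CH:3][CH:1](C)[CH:2](O)[CH:8]=O`, C1 holds the methyl and the vinyl carbon C3, while C2 holds the hydroxyl and the aldehyde carbon C8.

Reading the change bond by bond: C2-C8 forms, C1-C3 forms, C8-C3 breaks, and C2-C1 drops to a single bond. The formyl group and the vinyl group end up on neighbouring carbons of what was the enol double bond. At the saddle point the reacting atoms C1, C2, C8 and C3 make a ring of four atoms. The geometries of the saddle point and of the minima on both sides were optimised at B3LYP-D3(BJ)/def2-SVP; every other level named below is a single point on those structures.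

Questions to keep open. How high is the barrier at the geometry's own level? What does each of the other levels give for it? What does the dispersion term do to it?

Convention for the energies: barriers are counted from the separated molecules; unless something else is named they are given in electronic energy, in the gas phase, at B3LYP-D3(BJ)/def2-SVP. On the height of the climb, with the saddle point and the minima on both sides kept as optimised at B3LYP-D3(BJ)/def2-SVP, the barrier in electronic energy above the separated molecules in the gas phase comes to 53.2 kcal/mol at B3LYP-D3(BJ)/def2-SVP, 59.6 kcal/mol at B3LYP/def2-SVP, 58.0 kcal/mol at M06-2X/def2-TZVP and 57.9 kcal/mol at ωB97M-V/def2-TZVP.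

Now the dispersion term by itself: at B3LYP-D3(BJ)/def2-SVP, in electronic energy, the D3(BJ) dispersion term lowers the barrier, counted from the separated molecules, by 6.4 kcal/mol.

Then the shifts against the geometry's own level, taken in the same order of levels. For the one, going from B3LYP-D3(BJ)/def2-SVP to M06-2X/def2-TZVP//B3LYP-D3(BJ)/def2-SVP, in electronic energy in the gas phase, raises the barrier, counted from the separated molecules, by 4.8 kcal/mol. For the other, going from B3LYP-D3(BJ)/def2-SVP to ωB97M-V/def2-TZVP//B3LYP-D3(BJ)/def2-SVP, in electronic energy in the gas phase, raises the barrier, counted from the separated molecules, by 4.7 kcal/mol.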